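`N#Cc1ccc([C:4](/[CH:8]=[CH:6]\[CH:2]=[CH2:1])=[CH2:3])cc1`

Bonds to make and break: C1-C3 forms, joining the two methylene ends of the chain. C1-C2, C6-C8 and C4-C3 each drop to a single bond, and C2-C6 and C8-C4 each rise to a double bond. Nothing breaks outright; apart from the new bond, every change is a change of order within the same carbon skeleton.

The reactant is `C=C/C=C\C(=C)c1ccc(C#N)cc1`, with labels `N#Cc1ccc([C:4](/[CH:8]=[CH:6]\[CH:2]=[CH2:1])=[CH2:3])cc1`. Its chain runs C3, C4, C8, C6, C2, C1, with double bonds drawn between C3 and C4, between C8 and C6, and between C2 and C1. The central double bond is drawn cis, with C4 and C2 on the same side of it. C1 and C3 are the terminal methylene carbons, each with two hydrogens. C2, C6 and C8 each carry one hydrogen and no other group.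

C4 is the one chain carbon with no hydrogen. It bears a para-cyanophenyl group: a benzene ring with a cyano group opposite the point of attachment. That group therefore sits directly on a carbon whose bonds change, and that carbon is the neighbour of the methylene end C3.

The product is `N#Cc1ccc(C2=CC=CCC2)cc1`, with labels `N#Cc1ccc([C:4]2=[CH:8][CH:6]=[CH:2][CH2:1][CH2:3]2)cc1`. It is an isomer of the reactant and contains one new six-membered carbon ring. Going round that ring, the atoms read C4, C8, C6, C2, C1, C3 and back to C4. Its two double bonds stand between C4 and C8 and between C6 and C2, and C1 and C3 are two adjacent ring methylene groups. The para-cyanophenyl group stays on C4, now a ring alkene carbon at one end of the diene unit, flanked by C3 and C8. The benzene ring and the cyano group stand outside the list of changing bonds and come through as drawn.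

39 reactions that we have computed ourselves make up a card of this reaction's class: each, as drawn, a 6 pi electrocyclic ring closure, each with a path that joins its two ends; all of them start from a 2-substituted hexatriene. A barrier counts from the minimum at the reactant end of the path; all energies are electronic, at ωB97M-V/def2-TZVP//B3LYP-D3(BJ)/def2-SVP in the gas phase. The card's barriers have a median of 22.8 kcal/mol; eight of ten lie between 21.2 kcal/mol and 24.1 kcal/mol. With each member left out in turn, the median of the others misses its barrier by 1.0 kcal/mol on the mean and comes within two kcal/mol for 90% of them. The card's estimate for this reaction, made without it, comes to 22.8 kcal/mol. The calculation gives a barrier of 23.1 kcal/mol. That lies inside the span of the card's middle eight tenths. At 0.3 kcal/mol too low, the estimate's miss is smaller than the card's mean error of 1.0 kcal/mol. At the saddle point, for C1-C3 the card's middle eight tenths run from 2.27 Å to 2.29 Å, the card's estimate is 2.28 Å, the calculated length 2.27 Å. As judged by how far its bonds have changed, the saddle point is central.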